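Start with the groups in `N#Cc1ccc([C@:7]23O[C@H:9]([CH:3]=[CH:5]2)[C:2](C(F)(F)F)=[C:1]3C(F)(F)F)cc1>>N#Cc1ccc(-[c:7]2o[cH:9][c:2](C(F)(F)F)[c:1]2C(F)(F)F)cc1.[CH:5]#[CH:3]`: a para-cyanophenyl ring stands on C7, a hydrogen stands on C9, and a trifluoromethyl group stands on each of C1 and C2, with C1 next to C7 and C2 next to C9. As drawn, from left to right, this step is a retro-Diels-Alder loss of an alkyne from a 7-oxanorbornadiene to a furan. The left side is a single molecule, a bicycle: an oxygen atom bridges C7 and C9, and two carbon-carbon double bonds, C1-C2 and C3-C5, form the two other bridges. The right side holds two molecules. One is a furan, whose five-membered ring is made of the oxygen, C7, C1, C2 and C9. It has one ring hydrogen, on C9, and three substituted ring carbons, C7, C1 and C2. The other is acetylene, made of C3 and C5, each with one hydrogen. Two bonds break, C7-C5 and C9-C3. Each links a bridgehead of the bicycle to the unit that leaves: C7-C5 at the bridgehead bearing the cyanophenyl ring, C9-C3 at the bridgehead bearing hydrogen. No new bond joins atoms that were apart on the left. The other changes lie in bonds already present: C7-C1 rises to a double bond, and so does C2-C9, C1-C2 drops to a single bond, and C3-C5 rises to a triple bond. C7 and C9 carry stereo marks on the left, and as ring atoms of the furan they carry none. The class is one in which one molecule becomes two; energies, geometries and harmonic frequencies alike come from B3LYP-D3(BJ)/def2-SVP, gas phase; the two reaction energies told here are taken between the separate, relaxed molecules of the two sides, as the product side's energy less the reactant side's; each species counts as an ideal gas at 1 atm, 298.15 K. The electronic reaction energy of this step, 12.3 kcal/mol, becomes -1.8 kcal/mol in free energy: the correction amounts to -14.1 kcal/mol. -11.7 kcal/mol is the entropy term by itself: splitting one molecule into two trades vibration for translation and rotation; the rest of the correction, -2.4 kcal/mol, is zero-point energy and thermal enthalpy. Class aside, over 8,144 computed steps in which one molecule becomes two, none larger than 24 non-hydrogen atoms, -15.1 kcal/mol is the median correction, and from -17.1 kcal/mol to -13.3 kcal/mol lie four in five; without a class to go by, the estimate is the electronic reaction energy less 15.1 kcal/mol, give or take 2.0 kcal/mol. The margin is too narrow for some kinds of splitting, though, which take off about 18 kcal/mol. For the 242 steps counted in this class alone the correction has a median of -15.6 kcal/mol and spans -17.3 kcal/mol to -14.8 kcal/mol in four cases of five; this step lies over that range. To estimate the reaction energy in free energy of a further step of this class, take 15.6 kcal/mol off its electronic reaction energy and allow 1.7 kcal/mol, as far as that range reaches from the median; a margin here is on the correction alone, not on the reaction energy's own accuracy. This step by the coarser rule: -2.8 kcal/mol, against -1.8 kcal/mol from the calculation, a gap of 1.0 kcal/mol, inside that rule's margin of 2.0 kcal/mol. With the class's median instead, 12.3 kcal/mol less 15.6 kcal/mol makes -3.3 kcal/mol, 1.5 kcal/mol away from the computed -1.8 kcal/mol, inside the class's margin of 1.7 kcal/mol; here the coarser rule comes nearer; since the class's margin is the longer side of the class's range, a step beyond the end nearer the median can still lie inside that margin.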